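`C[CH:1](C)[CH3:4].N/[CH:6]=[CH:9]\O`

The bonds that this step has to make and break, C6-H4 and C9-H1 on one side, C4-H4 and C1-H1 on the other, all stand in the drawn reaction: `C[CH:1](C)[CH3:4].N/[CH:6]=[CH:9]\O>>C[C:1](C)=[CH2:4].N[CH2:6][CH2:9]O`. The steps of its class are taken from two public data sets and computed anew: those in which the same pattern of bonds between the same elements forms, breaks and changes in order.

On the left are two small neutral molecules, and nothing in the drawing carries a formal charge. One is isobutane, `C[CH:1](C)[CH3:4]`, a saturated hydrocarbon. Its central carbon C1 carries H1, two methyl groups and the methyl carbon C4, and C4 carries H4 and two further hydrogens. The other is aminoethenol, `N/[CH:6]=[CH:9]\O`, an alkene with a heteroatom group on each end of its double bond: C6 carries the amino group and one hydrogen, C9 carries the hydroxy group and one hydrogen. Neither molecule contains a ring, and no further reagent appears in the drawing.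

The hydrocarbon gives up two hydrogens from neighbouring carbons, and the alkene takes up both. H4 leaves C4 for the amino-bearing carbon C6, and H1 leaves C1 for the hydroxy-bearing carbon C9. Two bonds form and two break, all of them bonds to hydrogen. The amino and hydroxy groups stay on their carbons, and no bond between carbon atoms is made or lost. At the saddle point the reacting atoms form a ring of six atoms: C1, C4, H4, C6, C9 and H1.

What comes out is isobutene, `[CH2:4]=[C:1](C)C`, in which C1-C4 rises to a double bond, and aminoethanol, `N[CH2:6][CH2:9]O`, in which C6-C9 drops to a single bond. C6 now bears the amino group and two hydrogens, and C9 bears the hydroxy group and two hydrogens.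

The geometries come from B3LYP-D3(BJ)/def2-SVP; the barriers, electronic energies in the gas phase, count from the separated molecules. This step's barrier is 54.4 kcal/mol at B3LYP/def2-SVP and 48.4 kcal/mol at B3LYP-D3(BJ)/def2-SVP: it moves by -6.0 kcal/mol. Its class, 71 steps computed alike, has a median of -5.7 kcal/mol for that change, with eight of ten from -6.9 kcal/mol to -4.7 kcal/mol: this step lies inside that span. A next step of this class computed alike: its barrier at B3LYP/def2-SVP plus the class's median, give or take 1.2 kcal/mol, is what to expect at B3LYP-D3(BJ)/def2-SVP: it held in eight of ten or more of these steps. For this step the sum is 48.7 kcal/mol and the barrier at B3LYP-D3(BJ)/def2-SVP 48.4 kcal/mol: 0.3 kcal/mol apart, within the allowance; taken as it is, the barrier at B3LYP/def2-SVP misses that at B3LYP-D3(BJ)/def2-SVP by 6.0 kcal/mol; this step is itself among the 71 steps counted.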